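Start at the reactant end of the path, where the two partners are still as drawn on the left of the scheme: `C/C(Cl)=[C:6](/[NH+:1](C)C)[O-:4].[OH2:8]>>C/C(Cl)=[C:6](/[N:1](C)C)[OH:4].[OH2:8]`. In the first partner, C6 carries O4, which has a formal negative charge, and N1, which has a formal positive charge, two methyl groups and H1. C6 is doubly bonded to a carbon that bears a chlorine and a methyl group. The second partner is a water molecule, and the hydrogen to watch there is H8 on O8. On the right, both formal charges are gone: N1 is neutral, O4 carries the former H8, and O8 holds the former H1 in the place of H8. Two bonds must form, H1-O8 and O4-H8, and two must break, H1-N1 and O8-H8. The step drawn here, read from left to right, is a proton transfer step of an addition of a nitrogen nucleophile to a heterocumulene (the proton moves in the zwitterion over one relay molecule).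

A chemist reading that scheme wants to know how the two hydrogens travel and what the trip costs. Two definitions come first. By bond order is meant the Wiberg bond order in the IAO basis. What follows is electronic energy at B3LYP-D3(BJ)/ma-def2-SVP (with p functions on hydrogen) in a conductor-like polarizable continuum model of water, with each barrier counted from the complex of the two partners, wherever nothing else is named; the geometries were optimised in that medium too.

Look at H1 and H8, the two hydrogens that change partners: once 3% of the stretch of the path in which the bonds change lies behind, the electronic energy at B3LYP-D3(BJ)/ma-def2-SVP (with p functions on hydrogen) in a conductor-like polarizable continuum model of water has come to 0.8 kcal/mol above the complex of the two partners; H1-O8 measures 1.68 Å (bond order 0.13), O4-H8 measures 1.60 Å (0.17), H1-N1 measures 1.05 Å (0.74), O8-H8 measures 1.00 Å (0.71).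

Where on this stretch does the transition state lie? The transition state is reached at 45% of the stretch of the path in which the bonds change. And how high is it? The climb comes to a barrier of 8.5 kcal/mol in electronic energy above the complex of the two partners at B3LYP-D3(BJ)/ma-def2-SVP (with p functions on hydrogen) in a conductor-like polarizable continuum model of water. Beside it stands a barrier of 9.3 kcal/mol in electronic energy above the complex of the two partners at ωB97M-V/def2-TZVP//B3LYP-D3(BJ)/ma-def2-SVP (with p functions on hydrogen) in a conductor-like polarizable continuum model of water.

Now the two bonds around H1. Do H1-O8 and H1-N1 change one after the other, or do they move as a pair? Along the path H1-O8 and H1-N1 change together. At what point of the stretch is each of them half changed? H1-O8 is half changed at 51% of the stretch of the path in which the bonds change, and H1-N1 is half changed at 52% of that stretch. And each bond around H8? O4-H8 is half changed at 39% of that stretch, and O8-H8 is half changed at 40% of that stretch.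

At the transition state, which has come further, O4-H8 or H1-O8? At the transition state, H1-O8 is less advanced than O4-H8. And which has come further there, O8-H8 or H1-O8? At the transition state, O8-H8 is further along than H1-O8. How far have all four bonds come at that point? The four forming and breaking bonds have made 48% of their change in bond order at the transition state, on average: by that measure (under 40% early, over 60% late) it is central; where it lies on the way, in per cent of the stretch, is another measure.

Now look at N1 and O8 again, the two atoms that trade H1: once 75% of the stretch of the path in which the bonds change lies behind, the electronic energy at B3LYP-D3(BJ)/ma-def2-SVP (with p functions on hydrogen) in a conductor-like polarizable continuum model of water has come to 0.7 kcal/mol above the complex of the two partners; H1-O8 measures 1.01 Å (bond order 0.70), O4-H8 measures 1.00 Å (0.70), H1-N1 measures 1.65 Å (0.17), O8-H8 measures 1.58 Å (0.17).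

The path goes on beyond the point at 75% of that stretch: the energy there is still 2.2 kcal/mol above the minimum at the product end of the path. The calculation gives a reaction energy of -1.5 kcal/mol in electronic energy between the minima at the two ends of the path at B3LYP-D3(BJ)/ma-def2-SVP (with p functions on hydrogen) in a conductor-like polarizable continuum model of water.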